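This case begins with a forecaster who could see the structures, the bonds that change, the level and the medium, and who had no number from the calculation. Energies, lengths, bond orders and charges were all hidden from that reader; only the drawing and the question were open. The reaction as drawn is `COC(=O)[N-:4]/[N+:8](C)=[N:2]/C.CC(=O)O[CH:6]=[CH2:9]>>COC(=O)[N:4]1[N:8](C)[N:2](C)[CH2:9][C@@H:6]1OC(C)=O`. As drawn, from left to right, this step is a 1,3-dipolar cycloaddition of an azimine to an alkene. Partner A is `C/[N:2]=[N+:8](\C)[N-:4]C(=O)OC`, which bears N2, N4 and N8, and partner B is `[CH2:9]=[CH:6]OC(C)=O`, which bears C6 and C9.

Partner A carries the methoxycarbonyl group on N4 and methyl groups on N8 and N2, with the formal negative charge on N4 and the formal positive charge on N8. Partner B carries the acetoxy group on C6, and C9 is its methylene end. Two bonds form, N2-C9 and N4-C6, while N2-N8 and C9-C6 each drop to a single bond. The drawn product holds a five-membered ring with three nitrogens in a row.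

The forecaster reasoned that the filled orbital of the alkene would be largest at C9. It reasoned that the empty orbital of the dipole would be largest at N2. The forecaster thought that the methoxycarbonyl group would deaden N4 and that N2 would be the more electrophilic end, though it mistakenly credited that electrophilicity to the methyl groups, which are weak electron donors. N2-C9 should then be the shorter forming bond at the transition state, and the forecaster expected N4-C6 to stay stretched. The forecaster also thought that the acetoxy group on C6 would hold that bond back. The forecaster judged the dipole reactive and the alkene a decent donor; it inferred from this a figure for the barrier above the complex. The forecaster concluded that the transition state would be central.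

The calculation can now speak, and the geometry comes first. The path has a single stage. The optimised saddle point has N2-C9 measuring 2.03 Å at the transition state, and the forecast of 2.10 Å for N2-C9 was 0.07 Å too long, which counts as a hit. The same structure has N4-C6 measuring 2.09 Å; the forecast of 2.35 Å for N4-C6 was 0.26 Å too long. The finished ring has N2-C9 measuring 1.45 Å at the product end of the path and N4-C6 measuring 1.46 Å.

How far the bonds have come needs a scale of its own: the bond orders are of Wiberg's kind, in the IAO basis and the charges are IAO charges, at B3LYP-D3(BJ)/def2-SVP. The saddle point carries a bond order of 0.47 for N2-C9 at the transition state and a bond order of 0.36 for N4-C6. The bonds drawn double in the partners stand at a bond order of 1.30 for N2-N8 and a bond order of 1.40 for C9-C6. On the scale of each bond's whole change, N2-C9 stands at 47% of its change in bond order, and N4-C6 stands at 37% of its change in bond order. The two forming bonds have made 42% of their change in bond order on average. The blind forecast that the transition state would be central holds: the saddle point is central.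

The flow of charge between the partners is the next question. Partner A has taken up 0.07 e of charge at the transition state, and partner B has given up 0.07 e of charge at the transition state.

The energies remain. Barriers are counted from the complex of the two partners; unless something else is named they are given in electronic energy, in the gas phase, at ωB97M-V/def2-TZVP//B3LYP-D3(BJ)/def2-SVP. The path computed for this step runs through the endo saddle point. The whole step comes with a -34.1 kcal/mol reaction energy in electronic energy between the minima at the two ends of the path at ωB97M-V/def2-TZVP//B3LYP-D3(BJ)/def2-SVP in the gas phase. The saddle point can also be taken apart into its two partners. The electronic distortion energy of partner B at B3LYP-D3(BJ)/def2-SVP in the gas phase, 14.7 kcal/mol, is larger than that of partner A, 10.3 kcal/mol. The 10.3 kcal/mol of electronic energy to distort partner A, the 14.7 kcal/mol of electronic energy to distort partner B and the electronic interaction energy of -19.4 kcal/mol between them add up to the barrier of 5.6 kcal/mol in electronic energy above the separated molecules at B3LYP-D3(BJ)/def2-SVP in the gas phase. The climb comes out in the calculation as a 22.1 kcal/mol barrier in electronic energy above the complex of the two partners at ωB97M-V/def2-TZVP//B3LYP-D3(BJ)/def2-SVP in the gas phase. The blind forecast of 19.0 kcal/mol for the barrier in electronic energy above the complex of the two partners at ωB97M-V/def2-TZVP//B3LYP-D3(BJ)/def2-SVP in the gas phase was 3.1 kcal/mol too low.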